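How high is the barrier for this step, and what does its transition state look like?

Let us begin with the drawn structures: `C1CCCCCN1C(=O)/[CH:2]=[CH:3]/c1ccccc1.[CH:6]1=[CH:5][CH:1]=[CH:9]C1.O=c1c(c(Nc2ccccc2)c1=O)Nc1ccccc1>>c1c(cccc1)[C@@H:3]1[C@H:2]([C@@H:6]2[CH:5]=[CH:1][C@H:9]1C2)C(=O)N1CCCCCC1.c1ccccc1Nc1c(=O)c(c1Nc1ccccc1)=O`. The reaction is a Diels-Alder reaction of an unsaturated carbonyl compound with a squaramide beside it.

Take the partners one at a time. The substrate, `O=C(/[CH:2]=[CH:3]/c1ccccc1)N1CCCCCC1`, carries the alkene C2-C3. C2 bears the amide carbonyl, whose nitrogen sits in a seven-membered ring, and C3 bears a phenyl group. The cyclopentadiene, `[CH:9]1=[CH:1][CH:5]=[CH:6]C1`, has the double bonds C9-C1 and C5-C6, joined by C1-C5, and a methylene group closes the ring between C6 and C9. The diphenylsquaramide, `c1(c(c(=O)c1=O)Nc1ccccc1)Nc1ccccc1`, appears unchanged on both sides. The new bonds are C3-C9 and C2-C6. C2-C3, C9-C1 and C5-C6 each drop to a single bond, and C1-C5 turns into a double bond.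

Before any calculation, a forecaster reasoned from this drawing. The forecaster had the structures, the changing bonds, the method and what was asked, and no number. The forecaster judged the dienophile intrinsically poor. The forecaster reasoned that the nitrogen lone pair would feed into the carbonyl and weaken the amide as an acceptor. It expected the phenyl group on C3 to hinder the approach and to give up part of its conjugation with the alkene. The forecaster thought that the two nitrogen-hydrogen groups of the diphenylsquaramide should clasp the carbonyl oxygen and act as a mild catalyst. It reasoned that favourable contacts among the partners in the reactants would shrink that saving.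

For the geometry, the forecaster argued that the carbonyl group would draw electron density from C3. It expected C3-C9 to be the shorter of the two new bonds at the saddle point and C2-C6 the longer. The forecaster thought that the phenyl group would temper this preference without reversing it. It reasoned that the clasp on the carbonyl would widen the gap.

Now to the calculation. The energies and structures rest on a neural network potential named OrbMol v2. The potential aims to copy ωB97M-V with def2-TZVPD. Energies and geometries both include a correction from a small network taught on like steps at the potential's target DFT level. Gas-phase electronic energy is meant, counted from the starting minimum; in that minimum the molecules lie together as one complex.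

For the step as drawn, the calculation returns a -20.5 kcal/mol reaction energy, from the first minimum to the last, with the products together as one complex. This step has a barrier of 19.0 kcal/mol. The blind forecast of 21.0 kcal/mol for the barrier ended up 2.0 kcal/mol too high. The start is one located arrangement of the partners, in one conformer, which need not be the lowest.

Next, the transition state itself. GFN2-xTB yielded the Wiberg bond orders. The alkene of the substrate shows a C2-C3 bond order of 1.43 at the saddle. Within the cyclopentadiene the optimised structure shows a C9-C1 bond order of 1.45, a C1-C5 bond order of 1.39 and a C5-C6 bond order of 1.49. The two new bonds carry a C3-C9 bond order of 0.33 and a C2-C6 bond order of 0.28.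

For comparison, the product side has C3-C9 measuring 1.57 Å at the product end of the path and C2-C6 at 1.58 Å at the product end.

Back at the transition state, the bond to C9 appears as C3-C9 at 2.15 Å at the transition state. The guess of 2.08 Å for C3-C9 came out 0.07 Å too short. The bond to C6 appears as C2-C6 at 2.28 Å at the saddle. The guess of 2.42 Å for C2-C6 came out 0.14 Å too long. The drawing leaves out a hydrogen bond from a hydrogen on nitrogen of the diphenylsquaramide to a carbonyl oxygen (two bonds from C2), present at all three points. A hydrogen bond that is not drawn joins another hydrogen on nitrogen of the diphenylsquaramide to a carbonyl oxygen (two bonds from C2) at all three points. The carbonyl group on the alkene lies away from the diene (exo), and the other approach is not told here.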